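On seeing `CC(=O)[N-:9][N+:5](C)=[CH2:2].O=C(C(F)(F)F)[CH:3]=[CH2:7]>>CC(=O)[N:9]1[N:5](C)[CH2:2][C@@H:3](C(=O)C(F)(F)F)[CH2:7]1`, the forecaster thought of C7 as the natural site of attack for the anionic nitrogen N9. The step drawn here, read from left to right, is a 1,3-dipolar cycloaddition of an azomethine imine to an alkene. Partner A is `[CH2:2]=[N+:5](C)[N-:9]C(C)=O`, which bears C2, N5 and N9, and partner B is `[CH2:7]=[CH:3]C(=O)C(F)(F)F`, which bears C3 and C7.

The drawn structures settle the connectivity. N5 bears a methyl group and a positive formal charge, C2 is double-bonded to N5, and N9 carries an acetyl group and a negative formal charge. C3 bears the trifluoroacetyl group and is double-bonded to C7. The new bonds are C2-C3 and N9-C7, and the ring closes through N5. C2-N5 drops to a single bond, and C3-C7 drops to a single bond.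

The forecaster reasoned that the acetyl group would make N9 a weaker nucleophile. It thought that the trifluoromethyl ketone would strongly lower the acceptor orbital of the alkene. The forecaster expected the main interaction to run from the dipole as donor to the alkene as acceptor. Bond formation from N9 to C7 should run ahead, and the C2-C3 bond should lag. The forecaster pictured an asynchronous concerted saddle point. It expected the two forming bonds to have distinct lengths, with N9-C7 the shorter. The forecaster inferred a figure for the barrier from a cyclic bond-forming step between two neutral closed-shell partners. It assumed a strongly exothermic reaction, and it concluded that the transition state should be early with both forming bonds still long.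

The calculation takes up these questions one at a time. How high does the path climb from the two partners? The level is ωB97M-V/def2-TZVP//B3LYP-D3(BJ)/def2-SVP in the gas phase, the energies are given in electronic energy and a barrier is counted from the separated molecules, unless something else is named. The optimised saddle point carries a single imaginary frequency of 176i cm-1. The calculation gives a 2.4 kcal/mol barrier at ωB97M-V/def2-TZVP//B3LYP-D3(BJ)/def2-SVP in the gas phase, in electronic energy, above the complex of the two partners. Beside it stands a -0.4 kcal/mol barrier at ωB97M-V/def2-TZVP//B3LYP-D3(BJ)/def2-SVP in the gas phase, in electronic energy, above the separated molecules. The blind forecast of 12.0 kcal/mol for the barrier in electronic energy above the separated molecules at ωB97M-V/def2-TZVP//B3LYP-D3(BJ)/def2-SVP in the gas phase proved 12.4 kcal/mol too high. The separated molecules first bind to a complex that lies 2.8 kcal/mol below them; the saddle point lies above that complex and below the separated molecules: hence the minus sign.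

For the whole step the calculation has a reaction energy of -47.8 kcal/mol at ωB97M-V/def2-TZVP//B3LYP-D3(BJ)/def2-SVP in the gas phase, in electronic energy, between the separate, relaxed molecules of the two sides. The shapes at the saddle point come at a price: reaching them takes 8.1 kcal/mol of electronic energy to distort partner A into its transition-state shape at B3LYP-D3(BJ)/def2-SVP in the gas phase, and 6.2 kcal/mol of electronic energy to distort partner B into its transition-state shape at B3LYP-D3(BJ)/def2-SVP in the gas phase. Against this stands an electronic interaction energy of -20.7 kcal/mol between the two distorted partners at the transition state at B3LYP-D3(BJ)/def2-SVP in the gas phase.

With the energies in hand, the geometry comes next, beginning with the two forming bonds at the saddle point. The optimised structure has N9-C7 measuring 2.06 Å at the transition state. The forecast of 2.05 Å for N9-C7 proved 0.01 Å too short, which counts as a hit. The other new bond appears in the same structure with C2-C3 measuring 2.60 Å. The forecast of 2.45 Å for C2-C3 proved 0.15 Å too short, which counts as a hit. At the far end of the reaction stand N9-C7 measuring 1.47 Å at the product end of the path and C2-C3 measuring 1.58 Å.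

Distances alone leave open how much bonding has developed. Bond orders are Wiberg bond orders in the IAO basis, at B3LYP-D3(BJ)/def2-SVP. The saddle point has a bond order of 0.39 for N9-C7 at the transition state and a bond order of 0.15 for C2-C3. The two bonds drawn double in the partners carry a bond order of 1.55 for C2-N5 and a bond order of 1.47 for C3-C7. N9-C7 has covered 32% of the way to its product bond order, and C2-C3 has covered 12% of the way to its product bond order. On average the two forming bonds stand at 22% of their change in bond order. The two forming bonds show a synchronicity of 0.56 at the transition state. On the position of the saddle point along the path, the blind forecast that the transition state would be early holds: the saddle point is early.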